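Two molecules enter this step, and what sits on or next to the reacting atoms can be read from their drawings. In `CCC[C:7]([CH:1]=[CH2:9])=[CH2:4]` a propyl group stands on C7, which is doubly bonded to the methylene end C4 and joined through C1 to the other methylene end, C9. In `O=C[CH:2]=[CH2:6]` a formyl group stands on C2, and C6 is a methylene end with no substituent. The drawn product is `CCC[C:7]1=[CH:1][CH2:9][CH2:6][C@@H:2](C=O)[CH2:4]1`, a six-membered ring that keeps both groups. As drawn, from left to right, this step is a Diels-Alder reaction. The drawing asks for two new bonds: C9-C6 forms and C4-C2 forms. C1-C7 rises to a double bond. C9-C1 drops to a single bond, C7-C4 drops to a single bond and C6-C2 drops to a single bond.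

The saddle point and the minima on both sides were optimised at B3LYP-D3(BJ)/def2-SVP in the gas phase. At that saddle point the reacting atoms form a ring of six atoms; the arrangement is endo, with formyl as the reference group, and s-cis at the carbonyl group on C2. Every other level in this discussion is a single point on those geometries. How high is the barrier for these structures? What reaction energy goes with it? And by how many kilocalories does the number differ when the same structures are taken to other levels?

The level is B3LYP-D3(BJ)/def2-SVP in the gas phase, the energies are given in electronic energy and a barrier is counted from the separated molecules, unless something else is named. The calculation gives a barrier that comes to 8.1 kcal/mol in electronic energy above the separated molecules at B3LYP-D3(BJ)/def2-SVP in the gas phase. Beside it stands a reaction energy that comes to -46.2 kcal/mol in electronic energy between the separate, relaxed molecules of the two sides at B3LYP-D3(BJ)/def2-SVP in the gas phase.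

The first change keeps the functional and replaces the basis set. That single point yields a barrier that comes to 12.4 kcal/mol in electronic energy above the separated molecules at B3LYP-D3(BJ)/def2-TZVP//B3LYP-D3(BJ)/def2-SVP in the gas phase. Alongside it comes a reaction energy that comes to -38.1 kcal/mol in electronic energy between the separate, relaxed molecules of the two sides at B3LYP-D3(BJ)/def2-TZVP//B3LYP-D3(BJ)/def2-SVP in the gas phase. In electronic energy in the gas phase, the change from B3LYP-D3(BJ)/def2-SVP to B3LYP-D3(BJ)/def2-TZVP//B3LYP-D3(BJ)/def2-SVP raises the barrier, counted from the separated molecules, by 4.3 kcal/mol.

The next change keeps the original basis set and replaces the functional. Here the calculation arrives at a barrier that comes to 6.0 kcal/mol in electronic energy above the separated molecules at PBE0-D3(BJ)/def2-SVP//B3LYP-D3(BJ)/def2-SVP in the gas phase. With it goes a reaction energy that comes to -57.0 kcal/mol in electronic energy between the separate, relaxed molecules of the two sides at PBE0-D3(BJ)/def2-SVP//B3LYP-D3(BJ)/def2-SVP in the gas phase. In electronic energy in the gas phase, the change from B3LYP-D3(BJ)/def2-SVP to PBE0-D3(BJ)/def2-SVP//B3LYP-D3(BJ)/def2-SVP lowers the barrier, counted from the separated molecules, by 2.1 kcal/mol.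

The remaining two levels share a different basis set, and each has a functional of its own. The first of the pair brings a barrier that comes to 16.9 kcal/mol in electronic energy above the separated molecules at B3LYP/6-31G(d)//B3LYP-D3(BJ)/def2-SVP in the gas phase. Its counterpart for the whole step is a reaction energy that comes to -39.1 kcal/mol in electronic energy between the separate, relaxed molecules of the two sides at B3LYP/6-31G(d)//B3LYP-D3(BJ)/def2-SVP in the gas phase. In electronic energy in the gas phase, the change from B3LYP-D3(BJ)/def2-SVP to B3LYP/6-31G(d)//B3LYP-D3(BJ)/def2-SVP raises the barrier, counted from the separated molecules, by 8.8 kcal/mol.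

The second of the pair brings a barrier that comes to 10.9 kcal/mol in electronic energy above the separated molecules at M06-2X/6-31G(d)//B3LYP-D3(BJ)/def2-SVP in the gas phase. Its counterpart for the whole step is a reaction energy that comes to -51.6 kcal/mol in electronic energy between the separate, relaxed molecules of the two sides at M06-2X/6-31G(d)//B3LYP-D3(BJ)/def2-SVP in the gas phase. In electronic energy in the gas phase, the change from B3LYP-D3(BJ)/def2-SVP to M06-2X/6-31G(d)//B3LYP-D3(BJ)/def2-SVP raises the barrier, counted from the separated molecules, by 2.8 kcal/mol.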